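Start with what sits where in `Fc1cccc([N:9]=[N+:6]=[N-:7])c1.CS(=O)(=O)/[CH:3]=[CH:5]/C>>CS(=O)(=O)[C@H:3]1[N:9](c2cccc(F)c2)[N:6]=[N:7][C@@H:5]1C`. N9 carries the benzene ring with the fluorine on it, N7 is the outer end of the azide, and N6 stands between them. On the alkene, C3 carries the methyl sulfone group and C5 carries a methyl group. On the way to the product, N9-C3 forms, N7-C5 forms, C3-C5 drops to a single bond and N9-N6 drops to a single bond. The product holds a ring of five atoms.

The step drawn here, read from left to right, is a 1,3-dipolar cycloaddition of an azide to an alkene.

How high is the saddle point between these two ends? Does that height stay put when the kind of energy changes? And from which starting point is it counted?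

The level is ωB97M-V/def2-TZVP//B3LYP-D3(BJ)/def2-SVP in the gas phase, the energies are given in electronic energy and a barrier is counted from the separated molecules, unless something else is named. The step faces a 20.0 kcal/mol barrier in electronic energy above the separated molecules at ωB97M-V/def2-TZVP//B3LYP-D3(BJ)/def2-SVP in the gas phase. Zero-point energy comes in next, and the step then faces a 21.0 kcal/mol barrier in electronic energy with zero-point energy above the separated molecules at ωB97M-V/def2-TZVP//B3LYP-D3(BJ)/def2-SVP in the gas phase. Enthalpy gives a 20.5 kcal/mol barrier in enthalpy above the separated molecules at ωB97M-V/def2-TZVP//B3LYP-D3(BJ)/def2-SVP in the gas phase. Free energy brings a new figure, with the step standing at a 34.4 kcal/mol barrier in free energy (harmonic, 1 atm) above the separated molecules at ωB97M-V/def2-TZVP//B3LYP-D3(BJ)/def2-SVP in the gas phase. Changing the treatment of the low modes gives a 35.6 kcal/mol barrier in free energy (low modes after Grimme, 1 atm) above the separated molecules at ωB97M-V/def2-TZVP//B3LYP-D3(BJ)/def2-SVP in the gas phase.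

The standard state of a free energy for dissolved species is the fixed concentration at which each of them is counted. For that standard state the calculation finds a 32.6 kcal/mol barrier in free energy (harmonic, 1 M) above the separated molecules at ωB97M-V/def2-TZVP//B3LYP-D3(BJ)/def2-SVP in the gas phase. The low modes after Grimme give a 33.7 kcal/mol barrier in free energy (low modes after Grimme, 1 M) above the separated molecules at ωB97M-V/def2-TZVP//B3LYP-D3(BJ)/def2-SVP in the gas phase.

Every barrier up to here starts from the separated molecules. Is there a second place to start the count? The same saddle point then stands as a 25.4 kcal/mol barrier in electronic energy above the complex of the two partners at ωB97M-V/def2-TZVP//B3LYP-D3(BJ)/def2-SVP in the gas phase. Counted from the complex of the two partners the barrier in electronic energy at B3LYP-D3(BJ)/def2-SVP in the gas phase is 9.6 kcal/mol higher than counted from the separated molecules. The depth of the complex is no sharp number here: in a double-zeta basis close partners borrow each other's basis functions, and that lowers both the complex and the transition state by a few kcal/mol against the separated molecules. The free-energy counterpart is a 28.7 kcal/mol barrier in free energy (harmonic, 1 atm) above the complex of the two partners at ωB97M-V/def2-TZVP//B3LYP-D3(BJ)/def2-SVP in the gas phase.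

Where does the step lead? The path ends with a reaction energy that comes to -17.8 kcal/mol in electronic energy between the minima at the two ends of the path at B3LYP-D3(BJ)/def2-SVP in the gas phase. The step has a reaction energy that comes to -21.7 kcal/mol in electronic energy between the minima at the two ends of the path at ωB97M-V/def2-TZVP//B3LYP-D3(BJ)/def2-SVP in the gas phase.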